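A: In `OC(C[C@H]1C[C@H]([N:8](CC1)[C@@H](c1ncc(C(F)(F)F)cn1)CCC(C)C)c1ccc(C(F)(F)F)cc1)=O.[CH3:1][Cl:5]>>CC(C)CC[C@H](c1ncc(C(F)(F)F)cn1)[N@+:8]1([CH3:1])CC[C@@H](CC(=O)O)C[C@H]1c1ccc(C(F)(F)F)cc1.[Cl-:5]`, N8-C1 forms and C1-Cl5 breaks.

B: Which atoms are those?

A: N8 is the ring nitrogen of the substrate, bonded to three carbons; C1 is the methyl carbon of the chloromethane, and Cl5 its chlorine. In the products N8 bears four carbons and a positive formal charge, and Cl5 is a chloride anion. The carboxylic acid group and the two trifluoromethyl groups keep all their bonds. The drawing shows an SN2 attack on an alkyl halide by a tertiary amine.

B: Then what is "the barrier" of this step? One saddle point, but how many numbers, and which kind of energy does each belong to?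

A: For the base case, gas-phase electronic energy is meant, measured from the isolated molecules, except where stated. OrbMol v2 (a neural network potential) supplied both energies and geometries. The step comes out with a barrier of 28.1 kcal/mol above the separate molecules, in electronic energy. The path started from a single initial conformer.

B: And the next kind of energy in the calculation?

A: Free energy (1 atm, 298 K, Grimme's treatment of low modes) in place of electronic energy raises the barrier counted from the isolated molecules by 15.7 kcal/mol.

B: What does the treatment of low modes do?

A: Treating low modes after Grimme places each vibration's entropy between that of a harmonic oscillator and that of a free rotor, the softer the vibration, the closer to the rotor, while zero-point energy and enthalpy stay harmonic.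

B: And the number itself?

A: The same saddle point carries a barrier of 43.8 kcal/mol above the separated molecules, in free energy.

B: Now the count itself: with two partners, is there a second place to count from?

A: There is. Counting from the two partners' complex instead of the separate molecules adds 7.3 kcal/mol to the electronic barrier.

B: What does that make the barrier in each kind of energy?

A: That count gives the step a barrier of 35.4 kcal/mol above the two partners' complex, in electronic energy. Beside it stands a barrier of 39.0 kcal/mol above the partners' complex, in free energy. The potential stands in for ωB97M-V in def2-TZVPD.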